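`C[C:1](C)([C:8]#[CH:9])[O:3][S@@:2](=O)C(F)(F)F`

Two methyl groups sit on C1 and a trifluoromethyl group on S2 in the reaction as drawn, `C[C:1](C)([C:8]#[CH:9])[O:3][S@@:2](=O)C(F)(F)F>>C[C:1](C)=[C:8]=[CH:9][S@:2](=O)(C(F)(F)F)=[O:3]`. As drawn, from left to right, this step is a [2,3] rearrangement of a propargyl sulfinate to an allenyl sulfone. In the reactant C1 also carries the alkyne carbon C8 and the oxygen O3; the alkyne ends at C9, which bears one hydrogen. O3 links C1 to S2, and S2 carries a second oxygen through a double bond. In the product C1, C8 and C9 make up the allene, with C9 bearing its hydrogen and S2, and S2 holds two doubly bonded oxygens, O3 being one of them. C1-O3 breaks and C9-S2 forms. C8-C1 rises to a double bond, and O3-S2 rises to a double bond. C9-C8 is a triple bond in the reactant and a double bond in the product. At the saddle point the reacting atoms C1, C8, C9, S2 and O3 form a ring of five atoms. Nothing was optimised in a solvent model: the gas-phase geometries are kept, and the energy in such a model is computed on them as they are; all barriers rest on electronic energies from B3LYP-D3(BJ)/def2-SVP; each barrier stands above the reactant at its lowest located minimum. For this step a barrier of 29.1 kcal/mol in the gas phase stands beside one of 27.8 kcal/mol in a conductor-like polarizable continuum model of toluene: a change of -1.3 kcal/mol. With 79 steps of this class counted, the barrier shifts by a median of -1.0 kcal/mol, in eight of ten steps by -1.6 kcal/mol to -0.7 kcal/mol; this step belongs to those counted and lies within that span. Turning to a further step of this class, take 1.0 kcal/mol off its barrier in the gas phase to estimate the one in the conductor-like model of toluene, plus or minus 0.6 kcal/mol, the span's greatest distance from the median; such a margin leaves the continuum model's own error aside; at 0.6 kcal/mol the margin is over half of the median's 1.0 kcal/mol: the rule says which way the barrier shifts rather than how far. This step's barrier by the rule is 29.1 kcal/mol less 1.0 kcal/mol, which is 28.1 kcal/mol; computed in the conductor-like model of toluene, the barrier is 27.8 kcal/mol, and that leaves 0.3 kcal/mol, inside the margin; with nothing taken off the gap would be 1.3 kcal/mol.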